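How high is the barrier when this ring gives up its sulfur dioxide, and which number do I quote?

Let us begin with the drawing: `C[C@@:1]1(C2CC2)[CH:4]=[CH:5][CH2:2][S:3]1(=O)=O>>C/[C:1](C1CC1)=[CH:4]\[CH:5]=[CH2:2].O=[S:3]=O`. On the left, C1 carries a methyl group and a cyclopropyl group, while C2 is a plain methylene. S3 bears two oxygens and links C1 to C2. C4 sits next to C1, C5 sits next to C2, and C4-C5 is the double bond of the ring.

The step drawn here, read from left to right, is a cheletropic loss of sulfur dioxide from a 3-sulfolene to a diene.

Reading across the arrow, C1-S3 and C2-S3 break. C1-C4 and C5-C2 each rise to a double bond, and C4-C5 drops to a single bond.

From the structures alone, a forecaster formed a view before any calculation was seen. The forecaster reasoned that both groups on C1 would stabilise the partial positive or radical character developing there as its bond to S3 stretched. It expected a barrier somewhat under that of the unsubstituted ring, since alkyl groups on the breaking carbon should help. For the whole step, the forecaster reasoned that two carbon-sulfur single bonds lost would weigh against one pi bond and conjugation gained. It also thought that the cyclopropyl group would stabilise the diene somewhat, and that the step should cost a little energy.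

Now let us put an energy on all this. What follows is electronic energy at ωB97M-V/def2-TZVP on geometries from B3LYP-D3(BJ)/def2-SVP in the gas phase wherever nothing else is named, with each barrier counted from the reactant at its lowest located minimum. The calculation assigns this step a barrier of 34.4 kcal/mol in electronic energy above the reactant at its lowest located minimum at ωB97M-V/def2-TZVP//B3LYP-D3(BJ)/def2-SVP in the gas phase. The blind forecast of 31.0 kcal/mol for the barrier in electronic energy above the reactant at its lowest located minimum at ωB97M-V/def2-TZVP//B3LYP-D3(BJ)/def2-SVP in the gas phase came out 3.4 kcal/mol too low.

A barrier is a difference between two points, so you must always say which two. Following the path down from the saddle point leads to a minimum on the reactant side, and that minimum is a second place to start the count. The same saddle point then shows a barrier of 32.8 kcal/mol in electronic energy above the minimum at the reactant end of the path at ωB97M-V/def2-TZVP//B3LYP-D3(BJ)/def2-SVP in the gas phase.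

Next, keep every geometry and change only the method behind the energy. With the saddle point and the minima on both sides kept as optimised at B3LYP-D3(BJ)/def2-SVP, the barrier in electronic energy above the reactant at its lowest located minimum in the gas phase comes to 19.6 kcal/mol at B3LYP-D3(BJ)/def2-SVP, 30.6 kcal/mol at M06-2X/6-31G(d), 27.4 kcal/mol at PBE0-D3(BJ)/def2-SVP, 33.9 kcal/mol at ωB97X-D/def2-TZVP and 34.4 kcal/mol at ωB97M-V/def2-TZVP. Each of these results can be set beside the method that made the geometries. In electronic energy in the gas phase, the change from B3LYP-D3(BJ)/def2-SVP to M06-2X/6-31G(d)//B3LYP-D3(BJ)/def2-SVP raises the barrier, counted from the reactant at its lowest located minimum, by 11.0 kcal/mol. For the second pairing, in electronic energy in the gas phase, the change from B3LYP-D3(BJ)/def2-SVP to PBE0-D3(BJ)/def2-SVP//B3LYP-D3(BJ)/def2-SVP raises the barrier, counted from the reactant at its lowest located minimum, by 7.8 kcal/mol. For the third pairing, in electronic energy in the gas phase, the change from B3LYP-D3(BJ)/def2-SVP to ωB97X-D/def2-TZVP//B3LYP-D3(BJ)/def2-SVP raises the barrier, counted from the reactant at its lowest located minimum, by 14.3 kcal/mol.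

That leaves the question of where the step leads. At the far end of the path stand the diene and sulfur dioxide. The step has a reaction energy in electronic energy between the minima at the two ends of the path at ωB97M-V/def2-TZVP//B3LYP-D3(BJ)/def2-SVP in the gas phase that comes to 10.5 kcal/mol. The same two ends also show a reaction energy in electronic energy between the minima at the two ends of the path at B3LYP-D3(BJ)/def2-SVP in the gas phase that comes to -1.5 kcal/mol. The two products can also be parted and allowed to relax on their own. The step then has a reaction energy in electronic energy between the separate, relaxed molecules of the two sides at ωB97M-V/def2-TZVP//B3LYP-D3(BJ)/def2-SVP in the gas phase that comes to 16.2 kcal/mol. The blind forecast of 5.0 kcal/mol for the reaction energy in electronic energy between the separate, relaxed molecules of the two sides at ωB97M-V/def2-TZVP//B3LYP-D3(BJ)/def2-SVP in the gas phase came out 11.2 kcal/mol too low.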